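The reaction as drawn is `CC/[N:3]=[C:2](\C1OCCO1)[N:9](C)[C:8](C)=O>>CC[N:3](/[C:2](C1OCCO1)=[N:9]/C)[C:8](C)=O`. C8-N3 forms. C8-N9 breaks. As drawn, from left to right, this step is a 1,3-shift of an acyl group between the two nitrogens of an amidine. The reactant is an amidine that carries an acetyl group on N9. Its amidine carbon, C2, has three neighbours: N3 through a double bond, N9 through a single bond, and a carbon of a dioxolane ring through a single bond. That ring has five members, two oxygens and three carbons; the ring carbon joined to C2 stands between the two oxygens and bears one hydrogen. N3 bears an ethyl group and is doubly bonded to C2. N9 has three single bonds: to C2, to a methyl group and to C8. C8 is the carbonyl carbon of the acetyl group, and on both sides of the arrow it has a double bond to oxygen and a single bond to a methyl group. N3 and N9 are not bonded to each other: C2 stands between them, and C8 is separated from N3 by the three bonds C8-N9, N9-C2 and C2-N3. As drawn, the ethyl group and the dioxolane ring stand on the same side of the C2-N3 double bond. Both structures are neutral and have the same atoms. Besides the exchange at C8, N9-C2 rises to a double bond and C2-N3 drops to a single bond. In the product, N3 bears the ethyl group, the acetyl group and C2, each through a single bond, while N9 bears its methyl group and the new double bond to C2, with the methyl group and the dioxolane ring on the same side of that double bond. B3LYP-D3(BJ)/def2-SVP for energies, geometries and harmonic frequencies alike, an ideal gas at 298.15 K and 1 atm; in this class one molecule passes through the saddle point, and barriers count from the reactant at its lowest located minimum. The Gibbs free energy of activation is the electronic barrier plus the changes in zero-point energy and thermal enthalpy, plus the entropy term, which is minus the temperature times the change in entropy. This reaction's barrier: 29.5 kcal/mol in electronic energy, 28.0 kcal/mol in free energy; the correction is -1.5 kcal/mol. Four in five of 59 counted reactions of the class show a correction from -2.1 kcal/mol to -0.5 kcal/mol, median -1.3 kcal/mol; here it lies inside that range. A margin of 0.8 kcal/mol around the electronic barrier less 1.3 kcal/mol took in at least four in five of these reactions: keep it for a further reaction. 29.5 kcal/mol less 1.3 kcal/mol leaves 28.2 kcal/mol; computed: 28.0 kcal/mol; the gap, 0.2 kcal/mol, lies inside the margin.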